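`COc1cccc([C:5](=[CH2:7])[CH2:8][S@+:4](C)[CH2-:1])c1`

How high is the barrier of this step, and how far does its value depend on the kind of energy, the level and the medium quoted?

The reactant carries an aryl ring on C5, the central carbon of the allyl unit, with a methoxy group meta to that chain. C7 is the terminal methylene of the double bond to C5, and C8 is the methylene linking C5 to the positive sulfur S4. S4 also bears a methyl group and the methylene C1, which carries the formal negative charge. The step as drawn is `COc1cccc([C:5](=[CH2:7])[CH2:8][S@+:4](C)[CH2-:1])c1>>COc1cccc([C:5]([CH2:7][CH2:1][S:4]C)=[CH2:8])c1`. C7-C1 forms and C8-S4 breaks, while C5-C8 rises to a double bond and C7-C5 drops to a single bond. The reacting atoms form a ring of five atoms at the transition state. The step drawn here, read from left to right, is a [2,3]-sigmatropic rearrangement of an allylic sulfonium or ammonium ylide.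

From these structures one would expect a facile shift. The forecaster reasoned that C1 should be highly nucleophilic and that the C8-S4 bond should be weak. It argued that the unsubstituted alkene end at C7 should be accessible. The forecaster expected a strongly exothermic step, since a carbon-carbon bond would replace a carbon-sulfur bond. It reasoned that the charge separation would vanish and that nothing around the ylide would stabilize it.

Turning to energies, the level is ωB97M-V/def2-TZVP//B3LYP-D3(BJ)/def2-SVP in the gas phase, the energies are given in electronic energy and a barrier is counted from the reactant at its lowest located minimum, unless something else is named. The calculation gives a barrier of 6.4 kcal/mol in electronic energy above the reactant at its lowest located minimum at ωB97M-V/def2-TZVP//B3LYP-D3(BJ)/def2-SVP in the gas phase. The blind forecast of 11.0 kcal/mol for the barrier in electronic energy above the reactant at its lowest located minimum at ωB97M-V/def2-TZVP//B3LYP-D3(BJ)/def2-SVP in the gas phase proved 4.6 kcal/mol too high.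

Zero-point energy is the vibrational energy that a molecule retains even in its lowest vibrational state. With this term included, the climb comes out as a barrier of 5.8 kcal/mol in electronic energy with zero-point energy above the reactant at its lowest located minimum at ωB97M-V/def2-TZVP//B3LYP-D3(BJ)/def2-SVP in the gas phase. Next stands a barrier of 5.5 kcal/mol in enthalpy above the reactant at its lowest located minimum at ωB97M-V/def2-TZVP//B3LYP-D3(BJ)/def2-SVP in the gas phase. Then comes a barrier of 6.2 kcal/mol in free energy (harmonic, 1 atm) above the reactant at its lowest located minimum at ωB97M-V/def2-TZVP//B3LYP-D3(BJ)/def2-SVP in the gas phase. The low-mode treatment gives a barrier of 6.0 kcal/mol in free energy (low modes after Grimme, 1 atm) above the reactant at its lowest located minimum at ωB97M-V/def2-TZVP//B3LYP-D3(BJ)/def2-SVP in the gas phase. Changing the standard state yields a barrier of 6.0 kcal/mol in free energy (low modes after Grimme, 1 M) above the reactant at its lowest located minimum at ωB97M-V/def2-TZVP//B3LYP-D3(BJ)/def2-SVP in the gas phase.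

The method can change while the structures stay. Keeping the structures of the saddle point and of the minima on both sides as B3LYP-D3(BJ)/def2-SVP gave them, the barrier in electronic energy above the reactant at its lowest located minimum in the gas phase is 2.9 kcal/mol at B3LYP-D3(BJ)/def2-SVP, 3.8 kcal/mol at B3LYP-D3(BJ)/6-31G(d), 5.5 kcal/mol at M06-2X/6-31G(d), 6.2 kcal/mol at ωB97X-D/6-311+G(d,p) and 6.4 kcal/mol at ωB97M-V/def2-TZVP. Set against the geometry's own level, in electronic energy in the gas phase, the change from B3LYP-D3(BJ)/def2-SVP to M06-2X/6-31G(d)//B3LYP-D3(BJ)/def2-SVP raises the barrier, counted from the reactant at its lowest located minimum, by 2.6 kcal/mol.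

The surrounding medium comes last. At B3LYP-D3(BJ)/def2-SVP, in electronic energy, the SMD (solvation model based on density) continuum model of acetonitrile in place of the gas phase moves the barrier, counted from the reactant at its lowest located minimum, by 0.5 kcal/mol: the two values count as about the same. Next, at B3LYP-D3(BJ)/def2-SVP, in electronic energy, the SMD (solvation model based on density) continuum model of toluene in place of the gas phase moves the barrier, counted from the reactant at its lowest located minimum, by 0.5 kcal/mol: the two values count as about the same.

Where does the step lead? The step has a reaction energy that comes to -54.1 kcal/mol in electronic energy between the minima at the two ends of the path at ωB97M-V/def2-TZVP//B3LYP-D3(BJ)/def2-SVP in the gas phase. The blind forecast of -38.0 kcal/mol for the reaction energy in electronic energy between the reactant and the product, each at its lowest located minimum at ωB97M-V/def2-TZVP//B3LYP-D3(BJ)/def2-SVP in the gas phase proved 16.2 kcal/mol too high.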